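Look at what the forecaster had in front of it: the structures, the list of bonds that change, the level, the medium and the questions to answer. It had none of the calculated numbers. You start from the same place. Here is the reaction as drawn: `C[C@@H:8]1[C:1](C2CC2)=[CH:7][CH2:9][S:3]1(=O)=O>>C/[CH:8]=[C:1](\C1CC1)[CH:7]=[CH2:9].O=[S:3]=O`. As drawn, from left to right, this step is a cheletropic loss of sulfur dioxide from a 3-sulfolene to a diene.

What can you read off the drawing? The ring as drawn has five members. S3 carries two oxygens and is bonded to C8 and C9. C8 bears a methyl group, C1 bears a cyclopropyl group, and C9 is a methylene end. The bonds C8-S3 and C9-S3 break. C8-C1 and C7-C9 each rise to a double bond, and C1-C7 drops to a single bond.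

What would somebody make of this with no computer at hand? The forecaster reasoned that the barrier would be paid mostly by stretching the two carbon-sulfur bonds. It expected the conjugation of the diene to arrive too late to pay much of that cost. The forecaster argued that the secondary carbon C8 would support partial radical or cationic character better than the unsubstituted C9. It thought the cyclopropyl group on C1 would add to that support at C8, which is probably mistaken: C1 is the middle carbon of the C8-C1-C7 allyl unit, where a group gives little such support. The forecaster expected C8-S3 to run ahead and to be clearly the longer bond at the transition state, with C9-S3 lagging a little. It reasoned that the more substituted diene would bring the barrier down somewhat. The forecaster pictured both bonds stretched but not yet severed at the transition state, and it judged that transition state central.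

Now to the calculation, one carbon-sulfur bond at a time. The optimised structure has a C8-S3 distance of 1.85 Å at the reactant end of the path and a C9-S3 distance of 1.84 Å. How far does each one stretch on the way up? At C8 the calculation has a C8-S3 distance of 2.17 Å at the transition state. The forecast of 2.55 Å for C8-S3 was 0.38 Å too long. At C9 the same structure has a C9-S3 distance of 2.43 Å. The forecast of 2.35 Å for C9-S3 was 0.08 Å too short, which counts as a hit. Set the two side by side: C9-S3 at the transition state, 2.43 Å, is longer than C8-S3, 2.17 Å.

How much of each bond is left at that point? One convention before we go on: the charges are IAO charges and the bond orders are of Wiberg's kind, in the IAO basis, at B3LYP-D3(BJ)/def2-SVP. The two bonds to sulfur retain a C8-S3 bond order of 0.42 at the transition state and a C9-S3 bond order of 0.29. In the carbon chain you find a C8-C1 bond order of 1.26, a C7-C9 bond order of 1.44 and a C1-C7 bond order of 1.45. C8-S3 has covered 45% of the way to its product bond order, and C9-S3 has covered 62% of the way to its product bond order. On average the two breaking bonds stand at 54% of their change in bond order. The blind forecast that the transition state would be central holds: the transition state is central. At the transition state, C9-S3 is further along than C8-S3, and along the path the bonds change in one stage. The blind forecast that C8-S3 would run ahead and be the longer bond does not hold.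

What does the motion across the top look like? The calculation finds a single imaginary frequency of 274i cm-1. C8-S3 makes up 39% of the stretching of the two breaking bonds in the imaginary mode, and C9-S3 makes up 61% of the stretching of the two breaking bonds in the imaginary mode.

And the charge on sulfur? Here you have S3 with a charge of 1.90 e at the reactant end of the path and S3 with a charge of 1.51 e at the transition state. The carbon bearing the methyl group appears as C8 with a charge of -0.28 e at the reactant end of the path and C8 with a charge of -0.18 e at the transition state. The methylene end appears as C9 with a charge of -0.44 e at the reactant end of the path and C9 with a charge of -0.30 e at the transition state.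

Now for the energy. What follows is electronic energy at B3LYP-D3(BJ)/def2-TZVP on geometries from B3LYP-D3(BJ)/def2-SVP in the gas phase wherever nothing else is named, with each barrier counted from the minimum at the reactant end of the path. Across the whole step the calculation has a reaction energy of 10.2 kcal/mol in electronic energy between the minima at the two ends of the path at B3LYP-D3(BJ)/def2-TZVP//B3LYP-D3(BJ)/def2-SVP in the gas phase. What does a continuum around the molecule do to the climb? Going from the gas phase to the SMD (solvation model based on density) continuum model of acetonitrile at B3LYP-D3(BJ)/def2-SVP, in electronic energy, raises the barrier, counted from the reactant at its lowest located minimum, by 1.4 kcal/mol. Going from the gas phase to the SMD (solvation model based on density) continuum model of toluene at B3LYP-D3(BJ)/def2-SVP, in electronic energy, moves the barrier, counted from the reactant at its lowest located minimum, by 0.9 kcal/mol, which counts as about the same.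

Last, how high is the barrier itself? Keeping the structures of the saddle point and of the minima on both sides as B3LYP-D3(BJ)/def2-SVP gave them, the barrier in electronic energy above the minimum at the reactant end of the path in the gas phase is 18.2 kcal/mol at B3LYP-D3(BJ)/def2-SVP, 30.8 kcal/mol at M06-2X/def2-TZVP, 31.2 kcal/mol at PBE0-D3(BJ)/def2-TZVP, 32.9 kcal/mol at ωB97M-V/def2-TZVP and 23.9 kcal/mol at B3LYP-D3(BJ)/def2-TZVP. The blind forecast of 31.0 kcal/mol for the barrier in electronic energy above the minimum at the reactant end of the path at B3LYP-D3(BJ)/def2-TZVP//B3LYP-D3(BJ)/def2-SVP in the gas phase was 7.1 kcal/mol too high.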